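`COC(=O)C[N+:6](=[CH2:9])[O-:5].CO[CH:3]=[CH2:8]`

Let me lay this out. What stays the same in both reactions is the molecule `COC(=O)C[N+:6](=[CH2:9])[O-:5]`, with its ester group on the carbon attached to N6. N6 also carries O5 and C9, and those are the two ends that react. In both reactions they meet an alkene whose two carbons are C3 and C8. C9 bonds to C3, and O5 bonds to C8. I write the methoxy reaction out: `COC(=O)C[N+:6](=[CH2:9])[O-:5].CO[CH:3]=[CH2:8]>>COC(=O)C[N:6]1[CH2:9][C@H:3](OC)[CH2:8][O:5]1`. Then the methylseleno reaction: `COC(=O)C[N+:6](=[CH2:9])[O-:5].C[Se][CH:3]=[CH2:8]>>COC(=O)C[N:6]1[CH2:9][C@H:3]([Se]C)[CH2:8][O:5]1`. Both drawings end in a ring of five atoms: N6, C9, C3, C8 and O5.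

What changes is one group. In `[CH2:8]=[CH:3]OC` C3 carries methoxy, and in `[CH2:8]=[CH:3][Se]C` C3 carries methylseleno. The group sits directly on an atom that takes a new bond. C8 stands next to C3 and takes the other new bond.

That leaves me three questions. How high is each barrier? What does each new bond look like at the saddle point? What charge sits on the reacting atoms?

I take the barrier now. Energies are given in electronic energy at ωB97M-V/def2-TZVP//B3LYP-D3(BJ)/def2-SVP in the gas phase and a barrier is counted from the separated molecules, unless something else is named. In the calculation, from the methoxy member to the methylseleno member the barrier in electronic energy above the separated molecules at ωB97M-V/def2-TZVP//B3LYP-D3(BJ)/def2-SVP in the gas phase goes down by 5.8 kcal/mol, from 16.6 kcal/mol to 10.8 kcal/mol. Beside that I set one more pair of barriers: the barrier in electronic energy above the separated molecules at B3LYP-D3(BJ)/def2-SVP in the gas phase for the methoxy member, 10.1 kcal/mol, is higher than that for the methylseleno member, 5.5 kcal/mol.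

Next, each transition state. The methoxy member is endo there, and the methylseleno member is endo there, each with a ring of five reacting atoms. The charges are IAO charges and the bond orders are of Wiberg's kind, in the IAO basis, at B3LYP-D3(BJ)/def2-SVP. How far along is each path at that point? On the position along the path, the transition state is early in both members.

The group stands on C3. I ask about C9-C3 now. How long is it in each member? C9-C3 at the transition state of the methoxy member, 2.15 Å, is shorter than that bond at the transition state of the methylseleno member, 2.20 Å. Then O5-C8, the bond at the neighbouring carbon. How long is that one? O5-C8 at the transition state of the methoxy member, 2.15 Å, is longer than that bond at the transition state of the methylseleno member, 2.10 Å. Does the methylseleno member change its two bonds evenly? At the transition state of the methylseleno member, C9-C3 and O5-C8 are about equally far along.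

I jump to the end of the step, the closed ring. Computed, the reaction energy in electronic energy between the separate, relaxed molecules of the two sides at ωB97M-V/def2-TZVP//B3LYP-D3(BJ)/def2-SVP in the gas phase for the methoxy member, -32.9 kcal/mol, is higher than that for the methylseleno member, -34.7 kcal/mol.

Now the charges. C3 carries the group, and I look there straight away. The charge on C3 at the transition state of the methoxy member, 0.02 e, is more positive than that at the transition state of the methylseleno member, -0.31 e. Next is C9, the atom that bonds to C3. The charge on C9 at the transition state of the methoxy member, -0.21 e, is more negative than that at the transition state of the methylseleno member, -0.18 e. O5 comes next. The charge on O5 at the transition state of the methoxy member, -0.43 e, and that at the transition state of the methylseleno member, -0.43 e, are about the same. Then C8, the atom that bonds to O5. The charge on C8 at the transition state of the methoxy member, -0.26 e, is more negative than that at the transition state of the methylseleno member, -0.22 e.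

Which charge goes along with the barrier in this pair?

In this pair the lower barrier in electronic energy above the separated molecules at ωB97M-V/def2-TZVP//B3LYP-D3(BJ)/def2-SVP in the gas phase goes with the less negative charge on C8 at the transition state.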